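Which groups sit on or next to the reacting atoms? The cyclobutyl member is drawn as `C=C/[CH:3]=[C:1](C1CCC1)\[CH:6]=[CH:2]/[CH3:7]>>C=C[CH2:3]/[C:1](C1CCC1)=[CH:6]\[CH:2]=[CH2:7]`, and the ethyl member as `C=C/[CH:3]=[C:1](CC)\[CH:6]=[CH:2]/[CH3:7]>>C=C[CH2:3]/[C:1](CC)=[CH:6]\[CH:2]=[CH2:7]`. In each drawing, C7 is a methyl carbon that carries H7, C3 carries a vinyl group, and C1 stands between C3 and C6 with the varied group on it.

Which bonds change? As drawn, H7-C7 breaks and H7-C3 forms. C1-C3 drops to a single bond and C6-C1 rises to a double bond, while C2-C6 drops to a single bond and C7-C2 rises to a double bond. C1 keeps the same three neighbours throughout. The varied group sits on C1, one atom away from C3, the carbon that takes up H7.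

What should the swap of one group for the other do? The forecaster reasoned that a group on a carbon that stays trigonal would act only through mild influences. It thought cyclobutyl and ethyl would donate toward C1 almost alike. It thought the ring would sit marginally more comfortably in the transition state than in the reactant. It expected the cyclobutyl carbon to be a little better at stabilizing partial radical or cationic character at C1. The forecaster expected the two barriers to coincide, with any gap slightly favouring the cyclobutyl member.

How high are the two barriers? Unless something else is named, an energy here is an electronic energy at ωB97M-V/def2-TZVP on geometries from B3LYP-D3(BJ)/def2-SVP in the gas phase and a barrier is counted from the reactant at its lowest located minimum. The blind forecast that the two barriers would come out about the same does not hold: the barrier in electronic energy above the reactant at its lowest located minimum at ωB97M-V/def2-TZVP//B3LYP-D3(BJ)/def2-SVP in the gas phase for the ethyl member, 41.3 kcal/mol, is lower than that for the cyclobutyl member, 42.5 kcal/mol. As for the size of the gap, the barrier in electronic energy above the reactant at its lowest located minimum at ωB97M-V/def2-TZVP//B3LYP-D3(BJ)/def2-SVP in the gas phase of the cyclobutyl member lies 1.2 kcal/mol above that of the ethyl member. The blind forecast of 0.4 kcal/mol for the gap between the two barriers in electronic energy above the reactant at its lowest located minimum at ωB97M-V/def2-TZVP//B3LYP-D3(BJ)/def2-SVP in the gas phase came out 0.8 kcal/mol too small.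

What do the two transition states look like? Bond orders are Wiberg bond orders in the IAO basis and charges are IAO charges, at B3LYP-D3(BJ)/def2-SVP. The bonds to ask about are H7-C3, next to the varied group, and then H7-C7. H7-C7 and H7-C3 are about equally far along at the transition state of the ethyl member, and H7-C7 and H7-C3 are about equally far along at the transition state of the cyclobutyl member. The transition state is central in both members. Placed next to each other, the two members are about the same in the share of its change in bond order that H7-C3 has made, the share of its change in bond order that H7-C7 has made, the charge on H7, the charge on C7 and the charge on C3, all at the transition state.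

Where does the step end? The reaction energy in electronic energy between the reactant and the product, each at its lowest located minimum at ωB97M-V/def2-TZVP//B3LYP-D3(BJ)/def2-SVP in the gas phase for the ethyl member, 3.3 kcal/mol, and that for the cyclobutyl member, 4.1 kcal/mol, are about the same.

What remains is the pair of barriers at the level of the geometries: the barrier in electronic energy above the reactant at its lowest located minimum at B3LYP-D3(BJ)/def2-SVP in the gas phase for the ethyl member, 37.6 kcal/mol, and that for the cyclobutyl member, 38.5 kcal/mol, are about the same.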